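What stands on the reacting atoms? The drawing has to come first: `C[Si](C)(C)[N:5]=[N+:7]=[N-:4].CCOC[C:1]#[CH:6]>>CCOC[c:1]1[n:4][n:7][n:5]([Si](C)(C)C)[cH:6]1`. A trimethylsilyl group sits on N5 at one end of the azide, and N4 at the other end carries no substituent. On the alkyne, C1 bears the ethoxymethyl group and C6 bears a hydrogen. The step drawn here, read from left to right, is a 1,3-dipolar cycloaddition of an azide to an alkyne. The drawn product tells what must happen: N5-C6 and N4-C1 are new bonds, and a five-membered ring closes.

What could be said before any calculation? The forecaster judged both partners to be unactivated. It reasoned that the polarizable silyl group would lower the barrier somewhat. It expected the ethoxymethyl group on C1 to raise the barrier slightly as N4 came in. For the overall step, the forecaster expected a large release of energy. It reasoned that pi bonds would be traded for two new sigma bonds, and it thought the stabilised new ring would add to the release.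

What exactly is being counted? Unless the sentence names something else, read every energy as electronic energy at ωB97M-V/def2-TZVP on geometries from B3LYP-D3(BJ)/def2-SVP in the gas phase and every barrier as measured from the separated molecules.

How high is the saddle point, then? The calculation arrives at a 21.6 kcal/mol barrier above the separated molecules, in electronic energy at ωB97M-V/def2-TZVP//B3LYP-D3(BJ)/def2-SVP in the gas phase. The blind forecast of 26.0 kcal/mol for the barrier in electronic energy above the separated molecules at ωB97M-V/def2-TZVP//B3LYP-D3(BJ)/def2-SVP in the gas phase was 4.4 kcal/mol too high.

Where else can the count start? The two partners also form a complex, a minimum at the reactant end of the path. From there, the same saddle point shows a 24.7 kcal/mol barrier above the complex of the two partners, in electronic energy at ωB97M-V/def2-TZVP//B3LYP-D3(BJ)/def2-SVP in the gas phase. How far apart do the two zeros lie at the level of the geometries? Counted from the complex of the two partners the barrier in electronic energy at B3LYP-D3(BJ)/def2-SVP in the gas phase is 5.2 kcal/mol higher than counted from the separated molecules. One caution: in a basis of this size each partner borrows the other's basis functions once the two are close, which lowers the complex and the transition state by a few kcal/mol against the separated molecules (basis-set superposition).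

What remains of the number once the structures stay fixed and only the energy method changes? Keeping the structures of the saddle point and of the minima on both sides as B3LYP-D3(BJ)/def2-SVP gave them, the barrier in electronic energy above the separated molecules in the gas phase is 16.0 kcal/mol at B3LYP-D3(BJ)/def2-SVP, 24.0 kcal/mol at M06-2X/def2-TZVP, 15.8 kcal/mol at PBE0-D3(BJ)/def2-SVP, 20.0 kcal/mol at ωB97X-D/def2-SVP and 21.6 kcal/mol at ωB97M-V/def2-TZVP. How far does each method move from the level of the geometries? Set against B3LYP-D3(BJ)/def2-SVP, M06-2X/def2-TZVP//B3LYP-D3(BJ)/def2-SVP raises the barrier, counted from the separated molecules, by 8.0 kcal/mol; both barriers are in electronic energy in the gas phase. The next comparison keeps the basis set of the geometries. Set against B3LYP-D3(BJ)/def2-SVP, ωB97X-D/def2-SVP//B3LYP-D3(BJ)/def2-SVP raises the barrier, counted from the separated molecules, by 4.0 kcal/mol; both barriers are in electronic energy in the gas phase. The final comparison keeps that basis set too. Set against B3LYP-D3(BJ)/def2-SVP, PBE0-D3(BJ)/def2-SVP//B3LYP-D3(BJ)/def2-SVP moves the barrier, counted from the separated molecules, by 0.2 kcal/mol: the two values count as about the same; both barriers are in electronic energy in the gas phase.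

Where does the step lead? The computed energies show a reaction energy that comes to -68.1 kcal/mol between the separate, relaxed molecules of the two sides, in electronic energy at ωB97M-V/def2-TZVP//B3LYP-D3(BJ)/def2-SVP in the gas phase. The blind forecast of -55.0 kcal/mol for the reaction energy in electronic energy between the separate, relaxed molecules of the two sides at ωB97M-V/def2-TZVP//B3LYP-D3(BJ)/def2-SVP in the gas phase was 13.1 kcal/mol too high. The path itself has a reaction energy that comes to -64.9 kcal/mol between the minima at the two ends of the path, in electronic energy at ωB97M-V/def2-TZVP//B3LYP-D3(BJ)/def2-SVP in the gas phase. Its two minima also show a reaction energy that comes to -63.3 kcal/mol between the minima at the two ends of the path, in electronic energy at B3LYP-D3(BJ)/def2-SVP in the gas phase.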